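Which bonds form and which break in each reaction? `C[C:7](O)=[O:10].N=[C:5]=[NH:11]>>[H]/N=[C:5]1\[O:10][C:7](C)(O)[NH:11]1` is the first reaction. Two bonds form in it: C7-N11 and O10-C5. No bond breaks outright. C7-O10 drops to a single bond and N11-C5 drops to a single bond, and that is every change in this step. `O[CH2:2]O.[H]/[N:3]=[C:9](\C)[N:8]=[C:4]=C>>C=[C:4](/[N:8]=[C:9](/C)[NH2:3])[CH:2](O)O` is the second reaction. Two bonds form here as well, C2-C4 and N3-H2, and one breaks, C2-H2. Three others change order along the chain: C9-N3 drops to a single bond, C9-N8 rises to a double bond, and C4-N8 drops to a single bond.

Now the molecules, one at a time, starting on the left of the acid drawing. Acetic acid is the one partner: C7 is its carbonyl carbon, carrying a methyl group and a hydroxy group, and O10 is its carbonyl oxygen. The other partner is the parent carbodiimide, three heavy atoms in a row. C5 is the central carbon, double-bonded to N11 on one side and to an unlabelled nitrogen on the other, and each nitrogen carries one hydrogen. Nothing in the drawing carries a formal charge. On the right stands a ring of four atoms, reading round it C5, O10, C7, N11 and back to C5. C7 now holds four single bonds: to the methyl carbon, to the hydroxy oxygen, to O10 and to N11. C5 holds single bonds to O10 and N11 and keeps its double bond to the unlabelled nitrogen, which stands outside the ring. N11 keeps its hydrogen. The hydroxy group on C7 keeps its hydrogen, and the methyl group keeps all three of its own. What is new at the end: a ring, a carbon carrying two oxygens and one nitrogen, and the carbonyl group of the acid gone.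

The diol drawing reads differently. Methanediol is one partner: C2 carries two hydroxy groups and two hydrogens, and H2 is one of those two. The other partner is an open chain. N3, with one hydrogen of its own, is double-bonded to C9; C9 carries a methyl group and a single bond to N8; N8 is double-bonded to C4; and C4 is double-bonded to a methylene end. Two double bonds meet at C4, and a third one sits between C9 and N3. On the right everything is one open chain with no ring. C2 now carries C4 in place of H2, along with both hydroxy groups and its remaining hydrogen. The former H2 sits on N3, which now has two hydrogens and a single bond to C9. C9 is double-bonded to N8, N8 is singly bonded to C4, and C4 still holds its methylene end by a double bond. The methyl group on C9 stays as it was. New at the end of this one: a carbon-carbon link between the two old molecules, and a hydrogen that has moved from carbon to nitrogen. Reading round the reacting atoms gives H2, C2, C4, N8, C9, N3 and back to H2: at the transition state they form a ring of six atoms.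

At the transition state of the first reaction the reacting atoms form a ring of four atoms. Side by side now. Each reaction has one partner with a carbon that carries two double bonds, and in each that carbon ends with one double bond and a new single bond to the other molecule. Each reaction also makes two new bonds between its two molecules. From there the drawings part. The new bonds in the acid drawing join carbon to nitrogen and oxygen to carbon, both between heavy atoms; the new bonds in the diol drawing join carbon to carbon and nitrogen to hydrogen. The acid drawing ends in a ring and the diol drawing in an open chain. Bonds to hydrogen can be counted straight off the left sides: four in acetic acid and two in the carbodiimide, then four in methanediol and six in the chain. Of all those, exactly one changes partner, and it sits in the diol drawing.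

Set the four-membered ring beside the open chain and in the second reaction a hydrogen is among the atoms whose bonds form or break, in the first reaction none is; both start from two molecules and end as one; the two are paired because their electronic barriers lie within 5.0 kcal/mol, their heavy atoms within three, they share no molecule and are not of one class.

Each barrier is counted from the separated molecules; all stand at ωB97M-V/def2-TZVP on geometries from B3LYP-D3(BJ)/def2-SVP in the gas phase. Zero-point and thermal terms come from a frequency calculation at B3LYP-D3(BJ)/def2-SVP, at 298.15 K.

The barrier of the first reaction, kind by kind, in kcal/mol: 42.7 (electronic energy), 44.0 (with zero-point energy), 43.1 (enthalpy), 55.5 (free energy, harmonic, 1 atm), 53.7 (free energy, low modes after Grimme, 1 M).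

The second reaction's barrier in kcal/mol: electronic energy 43.7; with zero-point energy 41.9; enthalpy 41.3; free energy (harmonic, 1 atm) 54.0; free energy (low modes after Grimme, 1 M) 52.4.

Back on the left of both drawings, two separate molecules stand apart. At 298.15 K a move of the standard state from 1 atm to 1 M takes 1.9 kcal/mol (RT ln 24.46) off both free-energy barriers: two molecules become one saddle point in each reaction. What is left of the last step once the standard state is set aside, about +0.1 in the first reaction and about +0.2 kcal/mol in the second, is the low modes' treatment after Grimme.

The two barriers, within 1.0 kcal/mol of each other in electronic energy, lie 1.3 kcal/mol apart in free energy (low modes after Grimme, 1 M), the first reaction's the higher. Step by step, the first reaction's barrier less the second's changes by +3.1 with zero-point energy, by -0.3 on the way to enthalpy, by -0.3 on the way to free energy and by -0.2 kcal/mol in the last step: together +2.3 kcal/mol, from -1.0 kcal/mol in electronic energy to +1.3 kcal/mol in free energy (low modes after Grimme, 1 M); a plus raises the first reaction's barrier against the second's. The largest of the four parts is that of zero-point energy; in 57 of every 100 pairs of this kind (a hydrogen at the changing bonds in one reaction alone; both from two molecules to one) drawn as this one is, computed alike, in which one step leads at all, the same step leads. Adding zero-point energy moves the second reaction's barrier by -1.8 and the first reaction's by +1.3 kcal/mol: the second reaction's step is the lower by 3.1 kcal/mol.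

C2-H2 sits on the diol carbon of the second reaction, in the molecule that hands its hydrogen across to N3. Above 2,500 cm-1 the first reaction has six modes in the two separate molecules and six at the saddle point, the second ten and nine; in both the first count equals the number of bonds to hydrogen atoms; C2-H2, the one bond to hydrogen that breaks in the second reaction, stands beside one such mode that is missing at its saddle point; the first reaction has no bond to hydrogen that breaks and keeps every such mode. Each drawing splits into stretches of bonds to hydrogen and everything else, and the first reaction's zero-point step has 0.0 from the modes above 2,500 cm-1 and +1.3 kcal/mol from all other modes together, the second's -4.5 and +2.7 kcal/mol: the part of the modes above 2,500 cm-1 is the lower in the second reaction, by 4.5 kcal/mol. The second reaction carries H2 from C2 to N3, and the zero-point step is the lower where a hydrogen is among the atoms whose bonds form or break, as in 67 of 100 pairs of this kind; here every pair of the kind is counted, whichever step leads, and only the two zero-point steps are compared. The modes above 2,500 cm-1 are the stretches of the bonds to hydrogen; in the second reaction the hydrogen whose bond breaks has no such stretch at the saddle point, and that stretch's zero-point energy comes off the barrier; the modes above 2,500 cm-1 put 4.5 kcal/mol between the two zero-point steps, and all other modes together take back 1.4 kcal/mol of it.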